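Which bonds change in this step, and what does the calculation say of its barrier? Begin with the groups at the reacting atoms in the drawing: `O=[S:4]1(=O)[CH2:3][CH:10]=[CH:2][CH:5]=[C:1](C(F)(F)F)[CH2:8]1>>O=[S:4]=O.FC(F)(F)[C:1](/[CH:5]=[CH:2]\[CH:10]=[CH2:3])=[CH2:8]`. The step drawn here, read from left to right, is a cheletropic loss of sulfur dioxide from a 2,7-dihydrothiepine 1,1-dioxide to a hexa-1,3,5-triene whose middle double bond is cis along the chain. S4 bears two doubly bonded oxygens and has two ring neighbours, C3 and C8, both methylene carbons with two hydrogens each. The seven-membered ring runs from S4 through C3, C10, C2, C5, C1 and C8 back to S4. C3 is joined to C10, which carries one hydrogen and is doubly bonded to C2. C2 is singly bonded to C5, and C5 is doubly bonded to C1. C1, the neighbour of C8, bears the trifluoromethyl group. Two bonds break, C3-S4 and C8-S4. S4 leaves with its two oxygens as `O=S=O`, and the carbons remain as the open chain `[CH2:3]=[CH:10]/[CH:2]=[CH:5]\[C:1](=[CH2:8])C(F)(F)F`. C3-C10 rises to a double bond, C2-C5 rises to a double bond and C1-C8 rises to a double bond; C10-C2 drops to a single bond and C5-C1 drops to a single bond. C3 and C8 now stand as the two methylene ends of the chain. Barriers from the reactant at its lowest located minimum, in electronic energy, in the gas phase, on geometries optimised at B3LYP-D3(BJ)/def2-SVP. +1.6 kcal/mol: by so much this step's barrier moves from B3LYP/def2-SVP, 19.1 kcal/mol, to B3LYP-D3(BJ)/def2-SVP, 20.7 kcal/mol. Eight of ten of the 109 steps of its class computed alike show a move between +0.8 kcal/mol and +1.8 kcal/mol, with a median of +1.6 kcal/mol: this step lies inside that span. A next step of this class computed alike: its barrier at B3LYP/def2-SVP plus the class's median, give or take 0.8 kcal/mol, is what to expect at B3LYP-D3(BJ)/def2-SVP: it held in eight of ten or more of these steps. On this step itself the barrier at B3LYP/def2-SVP lies 1.6 kcal/mol from the one at B3LYP-D3(BJ)/def2-SVP; the median added brings it to 20.7 kcal/mol, 0.0 kcal/mol away: within the allowance. The 109 steps counted include this step. This step's barrier is better taken from ωB97M-V/def2-TZVP, which on the same geometries gives 37.5 kcal/mol.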